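Start at the amide link, the bond that joins a carbonyl carbon to a ring nitrogen. You meet it in `c1(Cl)ccc2c(c1)S[C:4]([C:6]([N:1]1[CH2:3]COC[CH2:5]1)=[O:2])=C(N2)C`, molecule A, and again in `c1cc(-n2c(n(C(C)C)cc(C(Nc3cc(F)c(cc3)Oc3c4[CH2:7][N:11]([C:10]([CH2:9]N5CCN(C)CC5)=[O:8])[CH2:12]c4ncn3)=O)c2=O)=O)ccc1F`, molecule B. In each the step is a rotation about the carbon-nitrogen bond of a tertiary amide.

Read the drawings at that bond. In both, the nitrogen sits inside a ring and carries a pair of methylene neighbours: C3 and C5 in molecule A, C12 and C7 in molecule B. In both, the carbonyl carbon holds its oxygen and one carbon partner. Now the differences. In molecule A, N1 belongs to a six-membered morpholine ring, and C6 hangs from C4, an alkene carbon in a six-membered ring that also holds a sulfur and is fused to a chlorinated benzene. In molecule B, N11 belongs to a five-membered ring fused to a pyrimidine, and C10 carries C9, a methylene that leads on to a methylpiperazine. A neural network potential named OrbMol v2 yielded the energies and structures.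

Take molecule A. Who keeps company with the oxygen? The side of O2 of molecule A is held by C3 before the turn and by C5 after the turn. What does the axis do on the way? C6-N1 of molecule A moves from 1.36 Å through 1.44 Å at the saddle point to 1.36 Å. C4-C6 of molecule A turns as well on the way. What is the price? Values are gas-phase electronic energy, measured from the starting minimum. The path demands a climb of 13.6 kcal/mol to the saddle point for molecule A. One starting conformer of each molecule was followed. And the two ends? End minus start of molecule A comes to 0.5 kcal/mol, and the two count as level. C3 and C5 of molecule A are alike in the drawing, so any gap between the ends comes from the shape of the rest.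

Go on to molecule B. Who keeps company with O8 here? The side of O8 of molecule B is held by C12 before the turn and by C7 after the turn. How far does the turn carry? The torsion angle O8-C10-N11-C7 of molecule B goes from about 180° before the turn to 68° at the transition state and to about 0° after the turn. Before the turn the dihedral angle O8-C10-N11-C12 of molecule B is about -5°, at the saddle point -56°, after the turn about 175°. What happens at the nitrogen? At the transition state the sum of the three bond angles at N11 of molecule B comes to about 335°; it is 360° before the turn and 360° after the turn. At the saddle point C12 and C7 of molecule B straddle the carbonyl plane and lean toward O8. And the axis itself? C10-N11 of molecule B goes from 1.35 Å before the turn to 1.44 Å at the saddle and to 1.35 Å after the turn. Before the turn C10-C9 of molecule B is 1.52 Å, at the transition state 1.51 Å, after the turn 1.52 Å. C10-O8 of molecule B is 1.22 Å before the turn, 1.20 Å at the transition state and 1.22 Å after the turn. Here you pay a climb of 19.2 kcal/mol to the saddle point for molecule B. How do its ends compare? End minus start of molecule B is 0.0 kcal/mol, too little to call one the lower. The potential imitates ωB97M-V with def2-TZVPD.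

Now set the paths side by side. Which barrier stands taller? The barrier of molecule B is 5.6 kcal/mol higher than that of molecule A. Look back at the drawings: a morpholine against a fused five-membered ring, an alkene carbon against a methylene at the carbonyl. These are different molecules, so a gap in barrier need not come from the axis alone. Carry that in mind as you read the figures, and note where the search ended. A single saddle point was located per molecule, and more may exist.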